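`N#CC[N:6]=[N+:3]=[N-:8].c1cc([C:7]#[CH:1])ccn1>>N#CC[n:6]1[n:3][n:8][c:7](-c2ccncc2)[cH:1]1`

`C[Si](C)(C)[N:6]=[N+:3]=[N-:8].c1cc([C:7]#[CH:1])ccn1>>C[Si](C)(C)[n:6]1[n:3][n:8][c:7](-c2ccncc2)[cH:1]1`

Read from left to right, both reactions drawn here are of one class: each is a 1,3-dipolar cycloaddition of an azide to an alkyne.

The single change between the two structures is the group on N6: a cyanomethyl group in the cyanomethyl member, a trimethylsilyl group in the trimethylsilyl member. Each azide is a chain of three nitrogens, N6, N3 and N8, in which N3 carries a formal positive charge and the end atom N8 a formal negative charge. In the cyanomethyl member a methylene carbon is bonded to N6, and that carbon bears the cyano group. In the trimethylsilyl member a silicon atom with three methyl groups is bonded to N6. The partner is the same molecule in both reactions: a pyridine ring carrying an alkyne at the ring carbon opposite its nitrogen. C7 is the alkyne carbon bonded to that ring, and C1 is the end carbon, which bears a hydrogen. Two bonds form in each reaction, N6-C1 and N8-C7, and no bond breaks outright. The triple bond C1-C7 drops to a double bond. The changed group sits directly on N6, an atom that gains a bond. Each product is a triazole, a ring of five atoms running N6, N3, N8, C7, C1, with the changed group on N6, the pyridine ring on C7 and a hydrogen on C1.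

The kind of energy and the medium stay the same throughout: electronic energy, in the gas phase; the geometries come from B3LYP-D3(BJ)/def2-SVP for both levels; two barriers that lie 1.0 kcal/mol or less apart count as too close to call; the two barriers have the same kind of zero: the separated molecules.

At B3LYP-D3(BJ)/def2-SVP one finds a barrier of 14.1 kcal/mol for the cyanomethyl member and of 16.5 kcal/mol for the trimethylsilyl member; the gap is 2.4 kcal/mol, and the lower barrier is the cyanomethyl member's.

The cyanomethyl member comes to a barrier of 17.6 kcal/mol at B3LYP-D3(BJ)/def2-TZVP, the trimethylsilyl member to one of 20.3 kcal/mol, a gap of 2.7 kcal/mol with the cyanomethyl member as the lower.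

The cyanomethyl member's barrier moves by +3.5 kcal/mol from B3LYP-D3(BJ)/def2-SVP to B3LYP-D3(BJ)/def2-TZVP, the trimethylsilyl member's by +3.8 kcal/mol; the gap between the two, counted as the trimethylsilyl member's barrier less the cyanomethyl member's, changes from +2.4 kcal/mol to +2.7 kcal/mol, by 0.3 kcal/mol.

Across 510 counted pairs of 385 reactions in this class, 3.9 kcal/mol is the median size of a barrier's move and 0.3 kcal/mol that of a gap's; eight of ten gaps move by 0.7 kcal/mol or less; of the 267 pairs whose gap is called at B3LYP-D3(BJ)/def2-SVP, the order at B3LYP-D3(BJ)/def2-TZVP is the same in 217, the reverse in 1 and too close to call in 49; this pair is one of those counted.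

If a further pair of this class is in question, what the gap is at B3LYP-D3(BJ)/def2-SVP serves as the estimate at B3LYP-D3(BJ)/def2-TZVP, and eight of ten stay within 0.7 kcal/mol of that; a single barrier is another matter: its median move, 3.9 kcal/mol, is at least twice the gap's, 0.3 kcal/mol; none of these numbers says how accurate either level is.

This pair's own move of the gap, 0.3 kcal/mol, lies within the 0.7 kcal/mol that covers eight cases of ten; the pair's order holds: the cyanomethyl member has the lower barrier at B3LYP-D3(BJ)/def2-SVP and at B3LYP-D3(BJ)/def2-TZVP.

How often such an estimate holds was counted on some computed cases of the class; for further cases it may hold less often.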